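The azide `N#CC[N:4]=[N+:3]=[N-:7]` carries a cyanomethyl group on N4, one end of its chain of three nitrogens, so a methylene carbon stands between the cyano group and N4. N3, the middle atom of the chain, bears the formal positive charge, and N7, the other end, bears the formal negative charge and no substituent. The alkyne `[CH:5]#[C:8]C` has two unlike ends: C8 bears the methyl group and C5 bears a hydrogen. The reaction as drawn is `N#CC[N:4]=[N+:3]=[N-:7].C[C:8]#[CH:5]>>C[c:8]1[n:7][n:3][n:4](CC#N)[cH:5]1`. Each end of the nitrogen chain meets one end of the carbon-carbon triple bond: N4 joins C5 and N7 joins C8. Two bonds form, N4-C5 and N7-C8, both in the same step, and no bond breaks, so the three nitrogens stay linked to one another. The two open-chain partners thus become one cyclic molecule, the triazole `C[c:8]1[cH:5][n:4](CC#N)[n:3][n:7]1`. Its ring has five atoms, three nitrogens and two carbons, and runs from C8 through N7, N3, N4 and C5 back to C8. Each substituent keeps its place: the cyanomethyl group stays on N4, the methyl group stays on C8, and the hydrogen stays on C5. C5 therefore lies between the two substituted ring atoms, and N7 and N3, both bare of substituents, fill the other side of the ring. The triple bond C5-C8 of the alkyne is a ring bond in the product, and N3-N7, drawn double in the azide, is a ring bond there as well. The cyano group stands unchanged on both sides of the arrow, attached to the ring only through the methylene carbon.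

No structure was relaxed in a solvent: each number there rests on single points at the gas-phase geometries and is set against the gas phase; energies are electronic, at B3LYP-D3(BJ)/def2-SVP, the barrier counted from the complex of the two partners; 0.5 kcal/mol or less counts as about the same. The calculation gives this cycloaddition a barrier of 20.7 kcal/mol in the gas phase. In acetonitrile the conductor-like model lowers the barrier by 0.5 kcal/mol and SMD lowers it by 1.2 kcal/mol: the first counts as about the same as in the gas phase. In toluene the conductor-like model lowers the barrier by 0.2 kcal/mol and SMD lowers it by 1.3 kcal/mol: the first counts as about the same as in the gas phase. Acetonitrile and toluene leave the barrier about where the other does, 0.3 kcal/mol apart, both in the conductor-like model. The charges are IAO charges. The labelled atoms are N4, N3 and N7 of the azide and C5 and C8 of the alkyne: N4-C5 and N7-C8 form at them, and N3-N7 and C5-C8 go down in bond order. The labelled atoms bear 0.27 e less charge, whatever its sign, at the transition state than at the reactant end of the path. In every 100 steps computed alike whose labelled atoms bear over 0.10 e less charge, signs aside, at the transition state, acetonitrile in the conductor-like model lowers the barrier in 31, raises it in 33 and leaves it about the same in 36: this step belongs to the 36 with about the same barrier; in SMD acetonitrile lowers this step's barrier.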